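`O=[S:7]1(=O)[CH2:10][CH:8]=[CH:6][CH:2]=[C:4](C(F)F)[CH2:5]1`

What happens to this ring when its sulfur leaves, and how high is the climb?

Let us take it slowly and begin with the drawing. S7 carries two oxygens and sits in a seven-membered ring, where it is bonded to two methylene carbons, C10 and C5. C5 is bonded to C4, and C4 bears the difluoromethyl group. C10 is bonded to C8, which carries only a hydrogen. The ring also holds two double bonds, C8-C6 and C2-C4, and these are joined through C6-C2.

As drawn, the reaction is `O=[S:7]1(=O)[CH2:10][CH:8]=[CH:6][CH:2]=[C:4](C(F)F)[CH2:5]1>>O=[S:7]=O.FC(F)[C:4](/[CH:2]=[CH:6]\[CH:8]=[CH2:10])=[CH2:5]`.

The step drawn here, read from left to right, is a cheletropic loss of sulfur dioxide from a 2,7-dihydrothiepine 1,1-dioxide to a hexa-1,3,5-triene whose middle double bond is cis along the chain.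

Two bonds break, C10-S7 and C5-S7. In the drawn product C10-C8, C6-C2 and C4-C5 stand as double bonds, while C8-C6 and C2-C4 stand as single bonds.

Now think as a forecaster would who sees only these structures. The forecaster reasoned that the seven-membered ring could twist into the geometry the orbitals need at small cost. From that the forecaster inferred its figure for the barrier. The forecaster assumed that both carbon-sulfur bonds would break in one concerted event, with no intermediate on the path. The difluoromethyl group on C4 should polarise the adjacent double bond and weaken C5-S7, so the forecaster expected C5-S7 to stretch ahead of C10-S7. The forecaster concluded that the transition state would be central, with the triene still twisted there.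

We need two conventions for the numbers. The level is B3LYP-D3(BJ)/def2-SVP in the gas phase and the energies are given in electronic energy, unless something else is named; a barrier is counted from the minimum at the reactant end of the path. Also, the bond orders are of Wiberg's kind, in the IAO basis.

Take S7 and its two carbon neighbours, C10 and C5. 2% into the stretch of the path in which the bonds change, the electronic energy at B3LYP-D3(BJ)/def2-SVP in the gas phase stands at 4.9 kcal/mol above the minimum at the reactant end of the path; C10-S7 is 1.86 Å long (bond order 0.70), C5-S7 is 1.94 Å long (0.66).

Where does the transition state lie? The transition state comes at 49% of the stretch of the path in which the bonds change. On its character, the blind forecast that the transition state would be central does not hold: judged by how far the bond changes have come at the transition state, 63% on average (under 40% early, over 60% late), the transition state is late; the per cent of the stretch says where it lies on the way, which is another measure.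

How high is the climb to it? A second level, on the same geometries, gives a 37.7 kcal/mol barrier in electronic energy above the minimum at the reactant end of the path at ωB97M-V/def2-TZVP//B3LYP-D3(BJ)/def2-SVP in the gas phase. The path's own level gives a 20.7 kcal/mol barrier in electronic energy above the minimum at the reactant end of the path at B3LYP-D3(BJ)/def2-SVP in the gas phase. The blind forecast of 27.0 kcal/mol for the barrier in electronic energy above the minimum at the reactant end of the path at B3LYP-D3(BJ)/def2-SVP in the gas phase came out 6.3 kcal/mol too high.

And do C10-S7 and C5-S7 change together or one after the other? C10-S7 is half changed at 45% of the stretch of the path in which the bonds change, and C5-S7 is half changed at 36% of that stretch. The blind forecast that C5-S7 would change before C10-S7 along the path has the numbers leaning in its favour: they put C5-S7 ahead, though not by enough on every measure for a firm call.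

As for the form of the path, the forecast that the path would run in one stage holds: along the path the bonds change in one stage.

Past the transition state, look again at S7, C10 and C5. 99% into the stretch of the path in which the bonds change, the electronic energy at B3LYP-D3(BJ)/def2-SVP in the gas phase stands at 14.7 kcal/mol above the minimum at the reactant end of the path; C10-S7 is 2.75 Å long (bond order 0.07), C5-S7 is 2.91 Å long (0.03).

The point at 99% of that stretch is not the path's end: its energy stands 3.7 kcal/mol above the minimum at the product end of the path. The step has a reaction energy in electronic energy between the minima at the two ends of the path at B3LYP-D3(BJ)/def2-SVP in the gas phase that comes to 11.0 kcal/mol. Oxidised sulfur needs a larger basis than def2-SVP. This step's reaction energy is better taken from ωB97M-V/def2-TZVP, which on the same geometries gives +21.7 kcal/mol.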